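Two bonds have to be made in `CC/[CH:2]=[N+:5](\C)[CH2-:7].CC[C:3]#[CH:8]>>CC[C@@H:2]1[N:5](C)[CH2:7][CH:8]=[C:3]1CC`: C2-C3 and C7-C8. No bond has to break outright. Among the bonds that stay, C2-N5, a double bond in the ylide, drops to a single bond, and C3-C8, a triple bond in the alkyne, ends as the double bond of the ring.

Take the structures atom by atom. In `CC/[CH:2]=[N+:5](\C)[CH2-:7]`, C2 carries an ethyl group and one hydrogen and is double-bonded to N5. N5 carries a methyl group and the formal positive charge, and C7 is a methylene end with the formal negative charge. C2, N5 and C7 thus make a chain of three atoms with C2 and C7 as its ends. In `CC[C:3]#[CH:8]`, C3 carries an ethyl group, and C8 is the terminal carbon with its one hydrogen. Joining C2 to C3 and C7 to C8 gives `CC[C@@H:2]1[N:5](C)[CH2:7][CH:8]=[C:3]1CC`. Its ring is five-membered, with one nitrogen. C2 becomes a stereocentre, and ethyl groups stand on both C2 and C3.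

As drawn, from left to right, this step is a 1,3-dipolar cycloaddition of an azomethine ylide to an alkyne.

Three things stay open: where the transition state lies, how far the forming bonds have come there, and how high the barrier is. In what is told from here on, unless something else is named, barriers are counted from the complex of the two partners and given in electronic energy, in the gas phase, at B3LYP-D3(BJ)/def2-SVP. Likewise, charges are IAO charges and bond orders are Wiberg bond orders in the IAO basis.

Where on the path does the transition state lie? The transition state comes at 22% of the stretch of the path in which the bonds change. The atoms to look at are C2 with C3 and C7 with C8. 22% of the way along the stretch of the path in which the bonds change, the electronic energy at B3LYP-D3(BJ)/def2-SVP in the gas phase lies 2.0 kcal/mol above the complex of the two partners; C2-C3 measures 2.59 Å (bond order 0.16), C7-C8 measures 2.55 Å (0.19).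

How far have the two forming bonds come on their way at the transition state? Early or late is judged here by the bond orders: on average the two forming bonds have come 15% of their way at the transition state (early under 40%, late over 60%), which makes it early; the place on the way, in per cent of the stretch, is a second measure.

How high is the barrier? The calculation gives a barrier that comes to 2.0 kcal/mol in electronic energy above the complex of the two partners at B3LYP-D3(BJ)/def2-SVP in the gas phase. Beside it stands a barrier that comes to 2.9 kcal/mol in electronic energy above the complex of the two partners at ωB97M-V/def2-TZVP//B3LYP-D3(BJ)/def2-SVP in the gas phase. The path runs in one stage.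

Where do C2-C3 and C7-C8 stand beyond the transition state? 74% of the way along the stretch of the path in which the bonds change, the electronic energy at B3LYP-D3(BJ)/def2-SVP in the gas phase lies 31.7 kcal/mol below the complex of the two partners; C2-C3 measures 2.02 Å (bond order 0.73), C7-C8 measures 1.84 Å (0.83). The path goes on beyond the point at 74% of that stretch: the energy there is still 46.6 kcal/mol above the minimum at the product end of the path. The calculation finds a reaction energy that comes to -78.3 kcal/mol in electronic energy between the minima at the two ends of the path at B3LYP-D3(BJ)/def2-SVP in the gas phase.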